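Look at the left-hand side of `CC(=O)[CH:8]([N:9]=[C:4]=O)[O:7]C>>CC(=O)/[CH:8]=[N:9]/[C:4](=O)[O:7]C` and start at C8: what does it carry? A hydrogen, an acetyl group, a methoxy group bound through O7, and an isocyanate group bound through N9. Now take the neighbours. N9 links C8 to C4, the isocyanate carbon, and C4 holds one double bond to N9 and another to its own terminal oxygen. O7 carries a methyl group on its other side. A class means here the same pattern of bonds that form, break or change their order, between the same elements; its members are steps of two public data sets, computed anew.

How many molecules take part? One goes in and one comes out, and when you count the atoms on the two sides, they are the same atoms, so this is an isomerisation. Which bonds change? Four of them, all among C4, N9, C8 and O7. C8-O7 breaks. C4-O7 forms, and the methoxy group, with its methyl still on O7, is now bound to C4. C4-N9 drops to a single bond. C8-N9 rises to a double bond.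

What about the groups that stand beside these atoms? The hydrogen and the acetyl group stay on C8, and the methyl group stays on O7. The terminal oxygen stays on C4 as a carbonyl oxygen.

What is new in the product? C4 is now a carbamate carbon bearing the methoxy group, and C8 is an imine carbon. Neither drawn structure holds a ring. At the saddle point the reacting atoms form a ring of four atoms: C4, N9, C8 and O7.

Gas phase, electronic energies, barriers from the minimum at the reactant end of the path; the geometries come from B3LYP-D3(BJ)/def2-SVP. This step's barrier reads 50.3 kcal/mol at M06-2X/def2-TZVP and 46.1 kcal/mol at ωB97M-V/def2-TZVP, a move by -4.2 kcal/mol. Its class, 72 steps computed alike, has a median of -3.7 kcal/mol for that change, with eight of ten from -4.5 kcal/mol to -2.5 kcal/mol: this step lies inside that span. The barrier at M06-2X/def2-TZVP with the class's median added came within 1.2 kcal/mol of the barrier at ωB97M-V/def2-TZVP in eight of ten or more of these steps: allow for as much on a next step of the class. This step's own sum, 46.6 kcal/mol, misses its barrier at ωB97M-V/def2-TZVP by 0.5 kcal/mol: within the allowance; with nothing added the two barriers lie 4.2 kcal/mol apart; this step is itself among the 72 steps counted.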